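`C/[N+:3]([CH2-:4])=[CH:9]/C#N.N#C[C:1]#[CH:2]>>C[N:3]1[CH2:4][CH:2]=[C:1](C#N)[C@H:9]1C#N`

`C/[N+:3]([CH2-:4])=[CH:9]/C#N.C1CC1[C:1]#[CH:2]>>C[N:3]1[CH2:4][CH:2]=[C:1](C2CC2)[C@H:9]1C#N`

The pair shown is made of two reactions of a single class: each time, from left to right as drawn, a 1,3-dipolar cycloaddition of an azomethine ylide to an alkyne.

The two reactions differ in a single group, the one on C1: the cyano member has a cyano group there, the cyclopropyl member a cyclopropyl group. On the left-hand side of each stands the same azomethine ylide, with a methyl group and a positive formal charge on N3, a negative formal charge on the methylene carbon C4, and a double bond from N3 to C9, which bears a cyano group and one hydrogen. Beside it stands a terminal alkyne, with the varied group on C1 and a hydrogen on C2. On the right-hand side of each stands one molecule, built on a five-membered ring of N3, C4, C2, C1 and C9. Two bonds are new there, C9-C1 and C4-C2, and no bond of the left-hand side is gone. C1-C2 is a triple bond on the left and a double bond on the right, the double bond at N3 is a single bond in the ring, and the formal charges are gone. The varied group sits directly on an atom whose bonds change: on the alkyne carbon C1 on the left, and on the same atom, now the ring carbon between C2 and C9, on the right.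

Neither the kind of energy nor the medium changes: each number is an electronic reaction energy in the gas phase; reaction energies are ranked with their signs, the more negative being the lower, and not ranked at 1.0 kcal/mol or less apart; reactants and products keep the structures optimised at B3LYP-D3(BJ)/def2-SVP, at whichever level their energy is computed; both reaction energies are defined alike: the difference between the separate, relaxed molecules of the two sides, with the left-hand side subtracted.

The reaction energies at B3LYP-D3(BJ)/def2-SVP are -72.5 kcal/mol (the cyano member) and -73.0 kcal/mol (the cyclopropyl member): too close to call, the difference being 0.5 kcal/mol.

The cyano member has a reaction energy of -78.1 kcal/mol at ωB97M-V/def2-TZVP, the cyclopropyl member one of -76.8 kcal/mol: a difference of 1.3 kcal/mol, and the cyano member lies lower.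

The difference, the cyclopropyl member's reaction energy less the cyano member's, is itself a reaction energy: that of a formal exchange, the cyclopropyl member's reaction run forwards and the cyano member's run backwards.

Between B3LYP-D3(BJ)/def2-SVP and ωB97M-V/def2-TZVP the shifts in reaction energy are -5.6 kcal/mol for the cyano member, -3.8 kcal/mol for the cyclopropyl member; the difference between the two changes by 1.8 kcal/mol, from -0.5 kcal/mol to +1.3 kcal/mol.

The count for this class covers 545 pairs built from 374 reactions: by size, reaction energies shift by 3.6 kcal/mol in the median and differences change by 0.8 kcal/mol; eight in ten differences change by no more than 1.9 kcal/mol; a lower member is named at B3LYP-D3(BJ)/def2-SVP in 468 pairs; at ωB97M-V/def2-TZVP that member stays lower in 447, gives way in none, and the call is too close in 21; the pairs counted for the class include this pair.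

Given a further pair from this class, the difference at ωB97M-V/def2-TZVP can be put equal to the one at B3LYP-D3(BJ)/def2-SVP, a rule that is off by 1.9 kcal/mol or less eight times out of ten; the lower member stays the lower in 447 of 468 pairs that can be ranked; for a single reaction energy the median shift is 3.6 kcal/mol: at least twice a difference's 0.8 kcal/mol; the 1.9 kcal/mol reflects how the differences scatter, not how accurate either level is.

For this pair the rule is off by 1.8 kcal/mol, a miss within the 1.9 kcal/mol that covers eight pairs in ten; the call is too close at B3LYP-D3(BJ)/def2-SVP; at ωB97M-V/def2-TZVP the lower reaction energy belongs to the cyano member.

How often such an estimate holds was counted on some computed cases of the class; for further cases it may hold less often.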